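`C=C/[CH:1]=[CH:9]\[CH:6]=[CH:4]/[CH2:3]OC(F)(F)F`

A: Put trifluoromethyl in place of trifluoromethoxy on C3, and what happens to the hydrogen shift from C3 to C1?

B: Start with the two molecules.

A: The trifluoromethoxy member is `C=C/C=C\C=C/COC(F)(F)F` and the trifluoromethyl member is `C=C/C=C\C=C/CC(F)(F)F`. The labelled step for the trifluoromethoxy member is `C=C/[CH:1]=[CH:9]\[CH:6]=[CH:4]/[CH2:3]OC(F)(F)F>>C=C[CH2:1]/[CH:9]=[CH:6]\[CH:4]=[CH:3]\OC(F)(F)F`. In each member, the chain runs C3, C4, C6, C9, C1, and C1 carries a vinyl group.

B: Which bonds change?

A: H3-C3 breaks and H3-C1 forms. C3-C4 and C6-C9 rise to double bonds, while C4-C6 and C9-C1 drop to single bonds. C1 ends as a methylene carbon between C9 and the vinyl group.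

B: And where does the change sit?

A: On C3 itself, an atom that loses a bond in this step. The atom bound to C3 from the group is oxygen in the trifluoromethoxy member and carbon in the trifluoromethyl member. The rest of the two molecules is identical.

B: Then the open questions are plain. How high is each barrier? How far have H3-C3 and H3-C1 come at the transition state? What charge does C3 carry there? Where does each step end?

A: Take the barrier now. On energies, energies are given in electronic energy at ωB97M-V/def2-TZVP//B3LYP-D3(BJ)/def2-SVP in the gas phase, unless something else is named, and a barrier is counted from the reactant at its lowest located minimum. In the calculation, from the trifluoromethyl member to the trifluoromethoxy member the barrier in electronic energy above the reactant at its lowest located minimum at ωB97M-V/def2-TZVP//B3LYP-D3(BJ)/def2-SVP in the gas phase goes down by 3.8 kcal/mol, from 42.6 kcal/mol to 38.8 kcal/mol.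

B: Now the transition states. The group sits on C3. The next bond to ask about is H3-C3, and then H3-C1. How do the two stand in each member?

A: Bond orders are Wiberg bond orders in the IAO basis and charges are IAO charges, at B3LYP-D3(BJ)/def2-SVP. For the member with oxygen on C3, H3-C3 and H3-C1 are about equally far along at the transition state of the trifluoromethoxy member. Turning to the member with carbon on C3, at the transition state of the trifluoromethyl member, H3-C3 and H3-C1 are about equally far along.

B: And the place of the saddle point along the path?

A: The transition state is central in both members. Across the pair, the two members are about the same in the mean share of their change in bond order that the two forming and breaking bonds have made, the charge on H3, the charge on C1 and the synchronicity, all at the transition state.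

B: That leaves C3, the carbon that carries the group. What charge does the calculation put on it?

A: On that atom, the charge on C3 at the transition state of the trifluoromethyl member, -0.26 e, is more negative than that at the transition state of the trifluoromethoxy member, -0.01 e.

B: Where does each step end, once the former H3 sits on C1 and the group stands on a double bond?

A: As computed, the reaction energy in electronic energy between the separate, relaxed molecules of the two sides at ωB97M-V/def2-TZVP//B3LYP-D3(BJ)/def2-SVP in the gas phase for the trifluoromethoxy member, 3.1 kcal/mol, is lower than that for the trifluoromethyl member, 5.5 kcal/mol.

B: One last check on the barriers. What do the two members show at the level used for the geometries?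

A: The barrier in electronic energy above the reactant at its lowest located minimum at B3LYP-D3(BJ)/def2-SVP in the gas phase for the trifluoromethoxy member, 36.7 kcal/mol, is lower than that for the trifluoromethyl member, 40.3 kcal/mol.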